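`N#CC[N:1]=[N+:7]=[N-:9].C/[CH:6]=[CH:5]\C#N>>C[C@H:6]1[N:9]=[N:7][N:1](CC#N)[C@H:5]1C#N`

`N#CC[N:1]=[N+:7]=[N-:9].C/[CH:6]=[CH:5]\CO>>C[C@@H:6]1[N:9]=[N:7][N:1](CC#N)[C@@H:5]1CO`

One class holds both reactions shown: taken from left to right as drawn, either one is a 1,3-dipolar cycloaddition of an azide to an alkene.

The two reactions differ at one place: the cyano member carries a cyano group on C5 where the hydroxymethyl member carries a hydroxymethyl group. On the left-hand side of each reaction stand two molecules. One is the azide, common to both members, a chain N1, N7, N9 with a cyanomethyl group on N1, a formal positive charge on N7 and a formal negative charge on N9. The other is an alkene with its double bond between C5 and C6 and a methyl group on C6. On the right-hand side stands one molecule with a ring of five atoms: C5, C6, N9, N7 and N1. Two bonds form, N1-C5 and N9-C6. C5-C6 drops to a single bond, and so does N1-N7; the formal charges on N7 and N9 are gone. The changed group sits directly on C5, an atom whose bonds change, on both sides of each reaction: on an alkene carbon at the left, and on the ring carbon bonded to N1 at the right.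

A reaction energy is, for both members, the difference between the separate, relaxed molecules of the two sides, left-hand side subtracted from right-hand side; the level B3LYP-D3(BJ)/def2-SVP and electronic energy are common to the four reaction energies; which member has the lower, that is the more negative, reaction energy is said only for differences above 1.0 kcal/mol; the same structures, those optimised in the gas phase, are used in both media.

The cyano member's reaction energy in the gas phase amounts to -23.6 kcal/mol, the hydroxymethyl member's to -35.2 kcal/mol, so that the hydroxymethyl member lies 11.6 kcal/mol lower.

In a conductor-like polarizable continuum model of toluene the cyano member shows a reaction energy of -23.3 kcal/mol, the hydroxymethyl member one of -35.1 kcal/mol; the two differ by 11.8 kcal/mol, with the hydroxymethyl member the lower.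

On paper, the hydroxymethyl member's reaction forwards and the cyano member's backwards add up to an exchange, whose energy is the hydroxymethyl member's reaction energy less the cyano member's.

Putting the conductor-like model of toluene in place of the gas phase shifts the cyano member's reaction energy by +0.3 kcal/mol and the hydroxymethyl member's by +0.1 kcal/mol; with its sign, the difference is -11.6 kcal/mol before and -11.8 kcal/mol after the change, 0.2 kcal/mol apart.

From 758 reactions of this class 837 pairs were formed and counted: the median shift of a reaction energy is 0.5 kcal/mol in size, the median change of a difference 0.3 kcal/mol; eight in ten differences change by 0.7 kcal/mol or less; for the 574 pairs that can be ranked in the gas phase, the ranking in the conductor-like model of toluene is the same in 541, reversed in none and too close to call in 33; this pair was itself counted for the class.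

If a pair is a new one of this class, the difference in the gas phase is kept as the estimate in the conductor-like model of toluene, with 0.7 kcal/mol either way covering eight cases out of ten; the lower member stays the lower in 541 of 574 pairs that can be ranked; for a single reaction energy the median shift is 0.5 kcal/mol: above a difference's 0.3 kcal/mol, yet under twice that; the 0.7 kcal/mol reflects how the differences scatter, not how accurate the continuum model is.

For this pair the rule is off by 0.2 kcal/mol, a miss within the 0.7 kcal/mol that covers eight pairs in ten; the hydroxymethyl member stays the lower member, in the gas phase and in the conductor-like model of toluene.

How often such an estimate holds was counted on some computed cases of the class; for further cases it may hold less often.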